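Question: for the step `C[S@@:8](=[O:5])[CH2:7][CH:1]1CCCC1>>C[S:8][OH:5].C1CC[C:1](=[CH2:7])C1`, what does a forecast made from the structures alone say about the barrier, the two bonds to H1 and the position of the transition state, and what does the calculation give for each?

The forecaster could see the drawn structures, the list of bonds that change, the level and the medium. It could see no energy, no length and no bond order. The reactant `C[S@@:8](=[O:5])[CH2:7][CH:1]1CCCC1` carries a methyl group and an oxygen, O5, on the sulfur S8. S8 is joined to the methylene carbon C7, and C7 is joined to C1, a carbon of the five-membered carbocycle that bears H1. In the step H1-O5 forms, H1-C1 breaks and C7-S8 breaks. C1-C7 rises to a double bond, and O5-S8 drops to a single bond. The products are `CSO` and `C=C1CCCC1`.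

The forecaster pictured a cyclic shift of electrons without ionic intermediates. It reasoned that O5 would take H1 from C1 while sulfur lets go of C7. The barrier was expected to depend on the cost of bringing the reacting atoms into a small cycle and on the partial loss of the bond to sulfur ahead of the new double bond. The forecaster argued that a hydrogen on a tertiary carbon should be somewhat easier to remove, and that the substituted alkene should help as well. It thought that flattening C1 within the carbocycle would cost something in return. The forecaster judged that eliminations of this kind would need warming but no catalyst, and it guessed its barrier from that. For the geometry the forecaster assumed that H1 would stand roughly midway in its transfer. It reasoned that making and breaking of bonds would be balanced and that the free energy of reaction would be near zero or mildly positive, so the transition state should be central.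

Now the geometry of the optimised saddle point, beginning with the new bond to oxygen. The structure has H1-O5 at 1.30 Å at the transition state, against H1-O5 at 0.98 Å at the product end of the path. On this length, the blind forecast of 1.27 Å for H1-O5 at the transition state was 0.03 Å too short, which counts as a hit. The bond that H1 leaves starts with H1-C1 at 1.10 Å at the reactant end of the path, and the saddle point shows H1-C1 at 1.31 Å at the transition state. The forecast of 1.37 Å for H1-C1 was 0.06 Å too long, which counts as a hit. The bond to sulfur goes from C7-S8 at 1.87 Å at the reactant end of the path to C7-S8 at 2.42 Å at the transition state. The saddle point has a single imaginary frequency of 937i cm-1; in that mode H1-O5 makes up 52% of the stretching of the three forming and breaking bonds in the imaginary mode, and H1-C1 makes up 48% of the stretching of the three forming and breaking bonds in the imaginary mode.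

The next question is how far each bond has come. A word on terms: by bond order is meant the Wiberg bond order in the IAO basis, by charge the IAO charge, at B3LYP-D3(BJ)/def2-SVP. In the calculation H1-O5 has covered 48% of the way to its product bond order at the transition state, and H1-C1 has covered 50% of the way to its product bond order. For the bond to sulfur, C7-S8 has covered 51% of the way to its product bond order. The carbon-carbon bond shows a bond order of 1.36 for C1-C7. As to where the saddle point lies between the two sides, the blind forecast that the transition state would be central holds: the transition state is central.

What remains is the energy. The convention is this: unless something else is named, an energy here is a free energy (harmonic, 1 M) at ωB97X-D/def2-TZVP on geometries from B3LYP-D3(BJ)/def2-SVP in the gas phase, and a barrier is counted from the reactant at its lowest located minimum. For the two sides the calculation finds a reaction energy in free energy (harmonic, 1 M) between the separate, relaxed molecules of the two sides at ωB97X-D/def2-TZVP//B3LYP-D3(BJ)/def2-SVP in the gas phase that comes to 5.3 kcal/mol. The height of the saddle point depends on the method used for the energy: computed on the same geometries are a barrier of 20.9 kcal/mol in free energy (harmonic, 1 M) above the reactant at its lowest located minimum at B3LYP-D3(BJ)/def2-SVP in the gas phase and a barrier of 28.9 kcal/mol in free energy (harmonic, 1 M) above the reactant at its lowest located minimum at M06-2X/6-31G(d)//B3LYP-D3(BJ)/def2-SVP in the gas phase. Under the convention named above the saddle point stands at a barrier of 34.2 kcal/mol in free energy (harmonic, 1 M) above the reactant at its lowest located minimum at ωB97X-D/def2-TZVP//B3LYP-D3(BJ)/def2-SVP in the gas phase. Regarding this height, the blind forecast of 29.0 kcal/mol for the barrier in free energy (harmonic, 1 M) above the reactant at its lowest located minimum at ωB97X-D/def2-TZVP//B3LYP-D3(BJ)/def2-SVP in the gas phase was 5.2 kcal/mol too low.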